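What could the forecaster see, and what could it not? The forecaster saw the two structures, the bonds that change, the level and the medium. It saw no energy, no length and no bond order from the calculation. The step as drawn is `O=c1o[c:4](-c2ccccc2)[cH:8][cH:2][cH:9]1.OC[C:1]#[CH:5]>>O=C1O[C@@:4]2(c3ccccc3)[CH:8]=[CH:2][C@@H:9]1[C:1](CO)=[CH:5]2`.

The step drawn here, read from left to right, is a Diels-Alder reaction of a 2-pyrone with an alkyne.

Partner A is `O=c1[cH:9][cH:2][cH:8][c:4](-c2ccccc2)o1`, which bears C2, C4, C8 and C9, and partner B is `[CH:5]#[C:1]CO`, which bears C1 and C5.

What do the drawings themselves say? Two bonds form, C9-C1 and C4-C5. In partner A, C4 stands next to the ring oxygen and carries the phenyl group, and C9 stands next to the carbonyl carbon. In partner B, C1 carries the hydroxymethyl group and C5 is the terminal carbon of the triple bond. In the product, C2-C8 and C1-C5 are drawn as double bonds, while C9-C2 and C8-C4 are drawn as single bonds. Nothing leaves in this step: the ring oxygen and the carbonyl carbon stay between C4 and C9.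

What shape of transition state would one expect from this alone? The forecaster reasoned that both new bonds would form in one pass through a single transition state. The forecaster mistakenly judged that C4 would be the more electron-rich end of partner A and C9 the more electron-poor one; in this pyrone it is the other way round. The forecaster expected only a small charge-transfer component, so the two bonds should form at fairly similar distances. The forecaster reasoned that the phenyl group on C4 would leave C4-C5 somewhat longer and lagging, with C9-C1 the more advanced bond. The forecaster expected a central transition state, and it guessed one length for each forming bond.

And how high would the climb be? The forecaster argued that partner A would give up some ring stabilisation as it bent and that partner B would bring no activating group. Both costs should show in the barrier, and the forecaster guessed one figure for it.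

Does one saddle point carry both new bonds? Along the path the bonds change in one stage, and along the path C4-C5 and C9-C1 change together. The saddle point has a single imaginary frequency of 494i cm-1. Of the stretching of the two forming bonds in the imaginary mode, C9-C1 makes up 49%, and of the stretching of the two forming bonds in the imaginary mode, C4-C5 makes up 51%.

How long are the new bonds at that saddle point? On the side of the carbonyl carbon, the optimised structure has C9-C1 measuring 2.21 Å at the transition state. The forecast of 2.15 Å for C9-C1 was 0.06 Å too short, which counts as a hit.

The phenyl-bearing side remains. There the structure has C4-C5 measuring 2.19 Å. The forecast of 2.35 Å for C4-C5 was 0.16 Å too long.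

The next question concerns the position of the saddle point on the path. Charges are IAO charges and bond orders are Wiberg bond orders in the IAO basis, at B3LYP-D3(BJ)/def2-SVP. Around the ring of partner A stand C2-C8 with a bond order of 1.49 at the transition state, C9-C2 with a bond order of 1.37 and C8-C4 with a bond order of 1.30. Partner B contributes C1-C5 with a bond order of 2.42. The new bonds appear as C9-C1 with a bond order of 0.33 and C4-C5 with a bond order of 0.35. C9-C1 has covered 34% of the way to its product bond order, and C4-C5 has covered 36% of the way to its product bond order. The two forming bonds have made 35% of their change in bond order on average. The blind forecast that the transition state would be central does not hold: the transition state is early.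

What does the passage cost? Barriers are counted from the complex of the two partners; unless something else is named they are given in free energy (harmonic, 1 atm), in the gas phase, at ωB97M-V/def2-TZVP//B3LYP-D3(BJ)/def2-SVP. The two partners each pay for their new shape, and the electronic distortion energy of partner A at B3LYP-D3(BJ)/def2-SVP in the gas phase, 20.7 kcal/mol, is larger than that of partner B, 13.5 kcal/mol. Against these stands an electronic interaction energy of -16.1 kcal/mol between the two distorted partners at the transition state at B3LYP-D3(BJ)/def2-SVP in the gas phase.

The whole step, from one end of the path to the other, comes to a -25.3 kcal/mol reaction energy in free energy (harmonic, 1 atm) between the minima at the two ends of the path at ωB97M-V/def2-TZVP//B3LYP-D3(BJ)/def2-SVP in the gas phase.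

Last comes the climb in free energy, at five levels. The barrier in free energy (harmonic, 1 atm) above the complex of the two partners in the gas phase, always with the saddle point and the minima on both sides as optimised at B3LYP-D3(BJ)/def2-SVP, comes to 28.6 kcal/mol at B3LYP-D3(BJ)/def2-SVP, 29.7 kcal/mol at M06-2X/6-311+G(d,p), 25.1 kcal/mol at PBE0-D3(BJ)/def2-SVP, 31.2 kcal/mol at ωB97X-D/def2-SVP and 30.2 kcal/mol at ωB97M-V/def2-TZVP. The blind forecast of 32.0 kcal/mol for the barrier in free energy (harmonic, 1 atm) above the complex of the two partners at ωB97M-V/def2-TZVP//B3LYP-D3(BJ)/def2-SVP in the gas phase was 1.8 kcal/mol too high, which counts as a hit.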